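I start at the reactant end of the path, with the open chain on the left. The reaction as drawn is `C[C:7](=[CH2:6])[CH-:1][N+:9]#[C:4]C(F)F>>C[C:7]1=[CH:1][N:9]=[C:4](C(F)F)[CH2:6]1`. The step drawn here, read from left to right, is a 1,5-electrocyclisation of a C-vinyl nitrile ylide.

I read the left side atom by atom. C1 bears the formal negative charge and one hydrogen. N9, its neighbour, bears the formal positive charge and is triply bonded to C4. C4 carries the difluoromethyl group. On the other side of C1 stands C7, which holds a methyl group and a double bond to the methylene end, C6. So the chain runs C6, C7, C1, N9, C4, and its two ends are C6 and C4.

Now the right side. The product is a neutral molecule with a ring of five members. Its ring runs C7, C1, N9, C4, C6 and back to C7. C1 keeps its one hydrogen. C4 keeps the difluoromethyl group, and C7 keeps the methyl group. N9 is now doubly bonded to C4, and both formal charges are gone.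

I commit to the bookkeeping. C4-C6 forms, and it is the one new bond. No bond breaks in the drawing. C7-C6 drops to a single bond. C1-C7 rises to a double bond.

That settles the drawing. What remains open is the energy and the place of the saddle point, so I fix my terms. Here the level is B3LYP-D3(BJ)/def2-SVP in the gas phase, energies are told in electronic energy and a barrier is measured from the minimum at the reactant end of the path, save where something else is named. Also, the bond orders are of Wiberg's kind, in the IAO basis.

Then I walk the path. C4 and C6 are the atoms I watch. At 25% of the stretch of the path in which the bonds change, the electronic energy at B3LYP-D3(BJ)/def2-SVP in the gas phase is 11.3 kcal/mol above the minimum at the reactant end of the path, with C4-C6 at 2.51 Å (bond order 0.24).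

Where does the transition state lie? 31% of the stretch of the path in which the bonds change lies before the transition state.

How far has the forming bond come there? Early or late is judged here by the bond order: the forming bond has come 23% of its way at the transition state (early under 40%, late over 60%), which makes it early; the place on the way, in per cent of the stretch, is a second measure.

How high is that saddle point? The computed path has a barrier of 11.5 kcal/mol at B3LYP-D3(BJ)/def2-SVP in the gas phase, in electronic energy, above the minimum at the reactant end of the path. Next to it stands a barrier of 10.2 kcal/mol at ωB97M-V/def2-TZVP//B3LYP-D3(BJ)/def2-SVP in the gas phase, in electronic energy, above the minimum at the reactant end of the path.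

I note the shape of the profile and move on. The path runs in one stage.

Where along the stretch does C4-C6 reach the midpoint of its change? C4-C6 has made half of its change by 52% of the stretch of the path in which the bonds change.

I turn to C4 and C6 once more, at the next point I take. At 98% of the stretch of the path in which the bonds change, the electronic energy at B3LYP-D3(BJ)/def2-SVP in the gas phase is 29.1 kcal/mol below the minimum at the reactant end of the path, with C4-C6 at 1.66 Å (bond order 0.95). The point at 98% of that stretch is not the path's end: its energy stands 16.7 kcal/mol above the minimum at the product end of the path. The calculation gives a reaction energy of -45.8 kcal/mol at B3LYP-D3(BJ)/def2-SVP in the gas phase, in electronic energy, between the minima at the two ends of the path. B3LYP-D3(BJ)/def2-SVP puts this step's reaction energy too high: on the same geometries ωB97M-V/def2-TZVP gives -52.8 kcal/mol.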